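Take the forecaster's chair for a moment. What could it see? It had the two structures, the bonds that change, the level and the medium. What could it not see? It had no energy, no distance and no charge from the calculation. You start from the same place, so here is the step as drawn: `F[B:5](F)[CH2:6]/[CH:8]=[CH:2]/C1CCC1>>F[B:5](F)[C@H:2](C1CCC1)[CH:8]=[CH2:6]`.

As drawn, from left to right, this step is a 1,3-borotropic shift of an allylboron compound.

Read the left side with me. B5 carries two fluorines and is joined to C6, a methylene end. C6 is bonded to C8, C8 is double-bonded to C2, and C2 carries the cyclobutyl group. On the right, B5 is bonded to C2, which also keeps its cyclobutyl group, and C8 and C6 share the double bond. So B5-C2 forms and B5-C6 breaks, C6-C8 rises to a double bond and C8-C2 drops to a single bond.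

What would you reason from that? The forecaster reasoned that the fluorine lone pairs would donate into the vacant orbital on B5 and blunt its pull on C2. The forecaster concluded that this donation would raise the barrier. The forecaster thought the cyclobutyl group on C2 would slightly hinder the approach of boron. And the shape of the transition state? The forecaster reasoned that the allyl unit would keep the two partial boron-carbon bonds close in length. Both should be stretched beyond a normal boron-carbon single bond. The forecaster judged that the transition state would be central. It guessed a figure for the barrier and a length for each of B5-C2 and B5-C6.

Now turn to the calculation, and begin with distances. The two ends of the path give you a yardstick: you have B5-C6 at 1.57 Å at the reactant end of the path, and you have B5-C2 at 1.57 Å at the product end of the path. What about the saddle point? The optimised structure has B5-C2 at 1.80 Å at the transition state, and the forecast of 2.18 Å for B5-C2 was 0.38 Å too long. Look next at the bond that breaks. The same structure has B5-C6 at 1.85 Å. The forecast of 2.22 Å for B5-C6 was 0.37 Å too long.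

Distances tell you only part of the story. Bond orders are Wiberg bond orders in the IAO basis and charges are IAO charges, at B3LYP-D3(BJ)/def2-SVP. How far have the bonds come? The saddle point carries a bond order of 0.55 for B5-C2 at the transition state and a bond order of 0.52 for B5-C6. Along the carbon chain you find a bond order of 1.30 for C6-C8 and a bond order of 1.25 for C8-C2. Put those on a scale from one end of the path to the other: B5-C2 has made 57% of its change in bond order, and B5-C6 has made 47% of its change in bond order. The two forming and breaking bonds have made 52% of their change in bond order on average. The step also shows a synchronicity of 0.91 at the transition state. The blind forecast that the transition state would be central holds: the transition state is central. The path has a single stage.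

Where does the charge go on the way up? Boron starts with a charge of 0.74 e on B5 at the reactant end of the path and arrives at a charge of 0.66 e on B5 at the transition state. For the carbon that receives it, the pair is a charge of -0.14 e on C2 at the reactant end of the path and a charge of -0.22 e on C2 at the transition state. For the carbon that lets it go, you have a charge of -0.44 e on C6 at the reactant end of the path and a charge of -0.36 e on C6 at the transition state.

That brings you to the energies. Unless something else is named, an energy here is a free energy (harmonic, 1 atm) at ωB97M-V/def2-TZVP on geometries from B3LYP-D3(BJ)/def2-SVP in the gas phase and a barrier is counted from the minimum at the reactant end of the path. The balance of the whole step is a reaction energy of 2.9 kcal/mol between the minima at the two ends of the path, in free energy (harmonic, 1 atm) at ωB97M-V/def2-TZVP//B3LYP-D3(BJ)/def2-SVP in the gas phase. What does a continuum medium do to the climb? Going from the gas phase to a conductor-like polarizable continuum model of toluene at B3LYP-D3(BJ)/def2-SVP, in electronic energy, lowers the barrier, counted from the minimum at the reactant end of the path, by 1.4 kcal/mol. Next, going from the gas phase to a conductor-like polarizable continuum model of acetonitrile at B3LYP-D3(BJ)/def2-SVP, in electronic energy, lowers the barrier, counted from the minimum at the reactant end of the path, by 2.5 kcal/mol.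

So how high is the climb itself? Keeping the structures of the saddle point and of the minima on both sides as B3LYP-D3(BJ)/def2-SVP gave them, the barrier in free energy (harmonic, 1 atm) above the minimum at the reactant end of the path in the gas phase is 33.4 kcal/mol at B3LYP-D3(BJ)/def2-SVP, 36.6 kcal/mol at B3LYP-D3(BJ)/def2-TZVP, 30.6 kcal/mol at M06-2X/6-311+G(d,p), 30.4 kcal/mol at M06-2X/6-31G(d) and 32.9 kcal/mol at ωB97M-V/def2-TZVP. The blind forecast of 28.0 kcal/mol for the barrier in free energy (harmonic, 1 atm) above the minimum at the reactant end of the path at ωB97M-V/def2-TZVP//B3LYP-D3(BJ)/def2-SVP in the gas phase was 4.9 kcal/mol too low.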